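`C[Si](C)(C)/[C:5]([C:7](C)=[O:3])=[C:2](\C)[CH3:1]`

How high is the climb in this step, and how does the molecule get across it?

Let us begin with what the drawing gives. C5 carries the trimethylsilyl group and is joined to the carbonyl carbon C7, which bears a methyl group and the oxygen O3. C5 is also double-bonded to C2, and C2 carries two methyl groups, one of which is C1 with its hydrogen H1. The whole step reads `C[Si](C)(C)/[C:5]([C:7](C)=[O:3])=[C:2](\C)[CH3:1]>>C[Si](C)(C)/[C:5](=[C:7](\C)[OH:3])[C:2](C)=[CH2:1]`. Comparing the two sides, H1-O3 forms and H1-C1 breaks. C1-C2 rises to a double bond and C5-C7 rises to a double bond, while C2-C5 drops to a single bond and C7-O3 drops to a single bond. As drawn, from left to right, this step is a [1,5] sigmatropic shift of hydrogen from a methyl group, cis to the carbonyl group, to the oxygen of an enone or enal, giving a dienol.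

What can be foreseen from this alone? From the structures one would expect a path in one stage, with a single transition state. The forecaster reasoned that the hydrogen would have no stable resting place between carbon and oxygen. The forecaster thought that the dienol would be less stable than the ketone. It reasoned that a carbonyl group would be worth more than an enol carbon-oxygen single bond plus an extra carbon-carbon double bond. From that cost it concluded that the transition state should resemble the dienol and so be late. The forecaster expected H1-C1 to change before H1-O3 along the path. It assumed that the same cost would show up in the height of the barrier, and it guessed a figure for that height.

Now let us walk along the path. For this walk, energies are given in electronic energy at B3LYP-D3(BJ)/def2-SVP in the gas phase and a barrier is counted from the minimum at the reactant end of the path, unless something else is named. Likewise, the bond orders are of Wiberg's kind, in the IAO basis and the charges are IAO charges. The profile comes first: the blind forecast that the path would run in one stage holds: the path runs in one stage.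

Where does the transition state lie? The transition state is reached at 45% of the stretch of the path in which the bonds change. There, look at H1 between C1 and O3: once 45% of the stretch of the path in which the bonds change lies behind, the electronic energy at B3LYP-D3(BJ)/def2-SVP in the gas phase has come to 26.5 kcal/mol above the minimum at the reactant end of the path; H1-O3 measures 1.25 Å (bond order 0.41), H1-C1 measures 1.36 Å (0.45). On the position of the saddle point, the blind forecast that the transition state would be late does not hold: early or late is judged here by the bond orders: on average the two forming and breaking bonds have come 52% of their way at the transition state (early under 40%, late over 60%), which makes it central; the place on the way, in per cent of the stretch, is a second measure.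

Do H1-C1 and H1-O3 change one after the other? The blind forecast that H1-C1 would change before H1-O3 along the path stays open: the calculation does not settle it. On the stretch itself, H1-C1 is half changed at 43% of the stretch of the path in which the bonds change, and H1-O3 is half changed at 45% of that stretch.

How high is that top? The calculation gives a barrier that comes to 30.4 kcal/mol in electronic energy above the minimum at the reactant end of the path at ωB97M-V/def2-TZVP//B3LYP-D3(BJ)/def2-SVP in the gas phase. Beside it stands a barrier that comes to 26.5 kcal/mol in electronic energy above the minimum at the reactant end of the path at B3LYP-D3(BJ)/def2-SVP in the gas phase. The blind forecast of 34.0 kcal/mol for the barrier in electronic energy above the minimum at the reactant end of the path at B3LYP-D3(BJ)/def2-SVP in the gas phase lies 7.5 kcal/mol over the calculated value.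

Now look again at H1, O3 and C1: once 98% of the stretch of the path in which the bonds change lies behind, the electronic energy at B3LYP-D3(BJ)/def2-SVP in the gas phase has come to 13.5 kcal/mol above the minimum at the reactant end of the path; H1-O3 measures 0.98 Å (bond order 0.77), H1-C1 measures 1.91 Å (0.07). The path goes on beyond the point at 98% of that stretch: the energy there is still 5.5 kcal/mol above the minimum at the product end of the path. The step has a reaction energy of 8.0 kcal/mol in electronic energy between the minima at the two ends of the path at B3LYP-D3(BJ)/def2-SVP in the gas phase.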